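Which bonds have to be made and which broken here, and between which labelled atoms? You can read that off the reaction as drawn: `C[C:1]#[N+:8][N-:4][C:6](c1ccccc1)=[CH2:2]>>C[C:1]1=[N:8][N:4]=[C:6](c2ccccc2)[CH2:2]1`. The step drawn here, read from left to right, is a 1,5-electrocyclisation of an N-vinyl nitrile imine.

Start with the new bond: C1-C2 forms. And which bond is gone? As drawn, none; everything else that changes is a bond type.

What are you looking at on the left? An open-chain molecule with two formal charges. A methyl group sits on C1, and C1 has a triple bond to N8. N8 bears the positive charge and N4 the negative charge. N4 is joined by a single bond to C6, which carries a phenyl group and has a double bond to C2, a methylene end.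

And on the right? You have a neutral molecule with a five-membered ring. Its ring atoms are C1, N8, N4, C6 and C2, and C2 is now a ring methylene. C1-N8, a triple bond on the left, is a double bond here. N4-C6 rises to a double bond. C6-C2 drops to a single bond.

Electronic energies in the gas phase are used throughout; both levels are run on one set of geometries, from B3LYP-D3(BJ)/def2-SVP; reaction energies are differences between the reactant and the product, each at its lowest located minimum. The reaction energy of this step is -40.8 kcal/mol at B3LYP/def2-SVP, -41.9 kcal/mol at B3LYP-D3(BJ)/def2-SVP; that is a shift of -1.1 kcal/mol. Over 133 counted steps of this class, the shift has a median of -1.5 kcal/mol, eight of ten from -2.1 kcal/mol to -0.7 kcal/mol; among those counted, this step lies inside that span. Given a further step of the class, the estimate of the reaction energy at B3LYP-D3(BJ)/def2-SVP is the value at B3LYP/def2-SVP less 1.5 kcal/mol, allowing 0.8 kcal/mol, that span's farthest reach from its median; the margin tells how well the one level can stand in for the other in this class, not how accurate either is. On this step: -40.8 kcal/mol less 1.5 kcal/mol gives -42.3 kcal/mol; the value computed at B3LYP-D3(BJ)/def2-SVP is -41.9 kcal/mol; 0.4 kcal/mol apart, inside the margin. This step's reaction energy is better taken from ωB97M-V/def2-TZVP, which on the same geometries gives -52.3 kcal/mol.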